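The bonds to be made and broken come straight off the labels in `CC(C)(C)[C:4]1=[C:7](C)[CH2:1][CH:9]=[CH:8][CH2:6]1>>CC(C)(C)[c:4]1[c:7](C)[cH:1][cH:9][cH:8][cH:6]1.[H][H]`. As drawn, from left to right, this step is a loss of dihydrogen from a cyclohexa-1,4-diene to an arene. One bond forms, H6-H1, and two break, C6-H6 and C1-H1. The diene `C[C:7]1=[C:4](C(C)(C)C)[CH2:6][CH:8]=[CH:9][CH2:1]1` is a ring of six carbons, and both departing hydrogens stand on ring carbons: H1 on C1, H6 on C6. Each of these two is a methylene carbon as drawn, with one other hydrogen on it. C1 is bonded to C7 and C9, and C6 to C4 and C8, which puts two ring carbons between C1 and C6 on each side: C7 and C4 on one, C9 and C8 on the other. C4 carries a tert-butyl group and C7 a methyl group. C4-C7 and C9-C8 are the two double bonds of the diene. C6-C4, C6-C8, C7-C1 and C1-C9 are single bonds there, and each gains double-bond character in the ring of the arene `C[c:7]1[cH:1][cH:9][cH:8][cH:6][c:4]1C(C)(C)C`. The other product, `[H][H]`, is the dihydrogen holding H1 and H6. Barriers are heights above the reactant at its lowest located minimum; every barrier here is an electronic energy at B3LYP-D3(BJ)/def2-SVP; nothing was optimised in a solvent model: the gas-phase geometries are kept, and the energy in such a model is computed on them as they are. From the gas phase to a conductor-like polarizable continuum model of acetonitrile this step's barrier goes from 43.3 kcal/mol to 42.9 kcal/mol, a shift of -0.4 kcal/mol with the change of medium. Among the steps counted for the class, 117 in all, the median of the shifts is -0.3 kcal/mol, and -0.5 kcal/mol to -0.1 kcal/mol is the span of eight in ten; this step, itself counted, lies within that span. As for a further step of this class, the class's rule gives that step's barrier in the conductor-like model of acetonitrile as the one in the gas phase less 0.3 kcal/mol, plus or minus 0.2 kcal/mol, the farthest that the span runs from its median; the margin is on the shift alone, not on how true the continuum model is; with 0.2 kcal/mol of margin on 0.3 kcal/mol, eight cases of ten share the sign of the shift, while its size runs from -0.5 kcal/mol to -0.1 kcal/mol. Taking this step as the case, 43.3 kcal/mol less 0.3 kcal/mol is 43.0 kcal/mol; in the conductor-like model of acetonitrile the calculation finds 42.9 kcal/mol; the two lie 0.1 kcal/mol apart, inside the margin; the barrier in the gas phase, left as it is, lies 0.4 kcal/mol from the value computed in the conductor-like model of acetonitrile.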